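Start with the groups on the reacting atoms, as the drawing has them: `C[N-:9][N+:4]#[C:6]c1ccc(F)cc1.N#C/[CH:5]=[CH:8]\C#N>>C[N:9]1[N:4]=[C:6](c2ccc(F)cc2)[C@@H:5](C#N)[C@H:8]1C#N`. On the left stand two molecules, `C[N-:9][N+:4]#[C:6]c1ccc(F)cc1` and `N#C/[CH:5]=[CH:8]\C#N`. In the fluorine-bearing molecule, a methyl group sits on N9, and N9 carries the formal negative charge. Its neighbour N4 carries the formal positive charge and bears no group of its own: it is the middle atom of the chain of N9, N4 and C6. C6 is tied to N4 by a triple bond as drawn, and its other bond goes to a phenyl ring with a fluorine para to that attachment. In the other molecule, C5 and C8 are joined by a double bond. Each of these two carbons bears one hydrogen and one cyano group, and the drawing puts the two cyano groups on the same side of that double bond.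

The step drawn here, read from left to right, is a 1,3-dipolar cycloaddition of a nitrile imine to an alkene.

Now walk around the product, `C[N:9]1[N:4]=[C:6](c2ccc(F)cc2)[C@@H:5](C#N)[C@H:8]1C#N`. C6 has picked up C5, and C6-C5 is a new bond. At the other end of the chain, N9 has picked up C8, and N9-C8 is the other new bond. Those are the two bonds that form, and with them the two molecules become one. C5-C8 drops to a single bond. C6-N4 is a triple bond on the left of the drawing and a double bond on the right. N9 and N4 stay bonded to each other.

The product has a ring of five atoms, N9, N4, C6, C5 and C8 going round, and it carries no formal charges. Every group stays on its atom: the methyl group on N9, the fluorinated phenyl ring on C6, one cyano group each on C5 and C8, and each of these two carbons keeps its hydrogen. C5 and C8 are stereocentres in the drawing of the product. The cyano group on C8 stands next to N9 with its methyl group, and the cyano group on C5 stands next to C6 with its aryl ring. At the saddle point, the reacting atoms form a ring of five atoms. A path was followed from that saddle point down to both ends. How far have the two new bonds come there, and where does this step stand among its like?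

Counted from the complex of the two partners, the energies are electronic, at B3LYP-D3(BJ)/def2-SVP in the gas phase; how far a bond has come is measured by the share made of its change in Wiberg bond order from end to end of the path. The step has a barrier of 3.4 kcal/mol and a reaction energy of -47.9 kcal/mol. The saddle point has C6-C5 at 2.28 Å (bond order 0.27) and N9-C8 at 2.36 Å (bond order 0.24). At the saddle point the two forming bonds have come 22% of their way on the mean; its class, 273 steps computed alike, has a median of 23%, with eight of ten from 19% to 26%: this step lies inside that span. Up to a reaction energy of -56.0 kcal/mol, their median, these steps make up the more downhill half, with saddle points at a median of 22%; the other half at 25%: in this class the bonds have come less far at the saddle points of the more downhill steps; this step is of the less downhill half. Its class beside two others computed alike, in the order of their median reaction energies; each gives that median and the median of how far the bonds have come at the saddle points: this step's class, 273 steps: -56.0 kcal/mol, 23%; a hetero-Diels-Alder reaction of a heterodiene with an alkene, 165 steps: -29.0 kcal/mol, 35%; a Diels-Alder reaction of an azine with an alkene, 210 steps: -7.0 kcal/mol, 42%. Within 4 points of the median of this step's class: there lie eight of ten or more of its steps, and so much a next step of the class has to allow for; less far the more downhill that next step is. For steps much like this one the more reliable ωB97M-V/def2-TZVP puts the reaction energy about 9 kcal/mol lower than B3LYP-D3(BJ)/def2-SVP does, which would make it about -57 kcal/mol for this step. At ωB97M-V/def2-TZVP the median reaction energy for this step's class would be about -63 kcal/mol in place of -56.0 kcal/mol. At ωB97M-V/def2-TZVP the median reaction energy for the Diels-Alder reaction of an azine with an alkene would be about -13 kcal/mol in place of -7.0 kcal/mol.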